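`C=CC[N:5]=[N+:8]=[N-:7].CS(=O)(=O)[C:9](C)=[CH2:4]`

What does one group on C9 do to the barrier of this step? I start from the drawing of the methylsulfonyl member: `C=CC[N:5]=[N+:8]=[N-:7].CS(=O)(=O)[C:9](C)=[CH2:4]>>C=CC[N:5]1[N:8]=[N:7][C@:9](C)(S(C)(=O)=O)[CH2:4]1`. The formyl member has the same first molecule, `C=CC[N:5]=[N+:8]=[N-:7]`, and a different partner: `[CH2:4]=[C:9](C)C=O` takes the place of `[CH2:4]=[C:9](C)S(C)(=O)=O`. I read the drawing atom by atom. N5 bonds to C4. N7 bonds to C9. Two bonds form. A ring of five atoms closes: N5, N8, N7, C9, C4. C4-C9 drops to a single bond. N5-N8 drops to a single bond. The two products are `C=CCN1C[C@@](C)(S(C)(=O)=O)N=N1` and `C=CCN1C[C@@](C)(C=O)N=N1`.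

Now the change itself. The group that varies sits on C9, and C9 gains a bond in this step. C9 also carries a methyl group in both members. C4, its neighbour, is the other carbon that gains a bond. So the varied group stands directly on a reacting atom.

I have four questions. How high is the barrier in each member? How much has N7-C9 changed at each transition state? How much has N5-C4 changed? How evenly do the two new bonds change, and where does the step end?

I take the barrier up now. Energies are given in electronic energy at ωB97M-V/def2-TZVP//B3LYP-D3(BJ)/def2-SVP in the gas phase and a barrier is counted from the separated molecules, unless something else is named. In the calculation, going from the formyl member to the methylsulfonyl member lowers the barrier in electronic energy above the separated molecules at ωB97M-V/def2-TZVP//B3LYP-D3(BJ)/def2-SVP in the gas phase by 1.7 kcal/mol, from 17.7 kcal/mol to 16.0 kcal/mol.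

Now the two transition states, one member beside the other. Bond orders are Wiberg bond orders in the IAO basis, at B3LYP-D3(BJ)/def2-SVP. I begin with N7-C9, the bond on the atom that carries the group. I take the mean share of the two forming bonds with it. The two members are about the same in the mean share of their change in bond order that the two forming bonds have made and the share of its change in bond order that N7-C9 has made, all at the transition state. I note that and move on.

Then N5-C4, the new bond at C4. The share of its change in bond order that N5-C4 has made at the transition state of the methylsulfonyl member, 35%, is smaller than that at the transition state of the formyl member, 41%. Now I take the two new bonds as a pair. How evenly do they change? The synchronicity at the transition state of the methylsulfonyl member, 0.92, is larger than that at the transition state of the formyl member, 0.79. Where do the saddle points stand on the path? The transition state is early in both members.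

Now the other end of the step, from the separate molecules to the ring. Where does each member come out? The reaction energy in electronic energy between the separate, relaxed molecules of the two sides at ωB97M-V/def2-TZVP//B3LYP-D3(BJ)/def2-SVP in the gas phase for the formyl member, -27.7 kcal/mol, is higher than that for the methylsulfonyl member, -34.1 kcal/mol. Then I return to the two barriers once again. The barrier in electronic energy above the separated molecules at B3LYP-D3(BJ)/def2-SVP in the gas phase for the formyl member, 10.1 kcal/mol, is higher than that for the methylsulfonyl member, 7.3 kcal/mol.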